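Two reactions to keep side by side, the acetoxymethyl member and then the isopropyl member: `CC(=O)OCC/[C:1]([CH2:3]COC(C)=O)=[O+:6]/[O-:2]>>CC(=O)OCC/[C:1](=[CH:3]/COC(C)=O)[O:6][OH:2]` and `CC(C)C/[C:1]([CH2:3]C(C)C)=[O+:6]/[O-:2]>>CC(C)C/[C:1](=[CH:3]/C(C)C)[O:6][OH:2]`.

Read from left to right, both reactions drawn here are of one class: each is a 1,4-shift of a hydrogen from the syn alkyl group of a carbonyl oxide to its end oxygen.

One thing differs between the two drawings: the group on C3 is acetoxymethyl in the acetoxymethyl member and isopropyl in the isopropyl member. C3 also carries H3 and a second hydrogen, and it is bonded to C1. Each reactant is a carbonyl oxide with two identical alkyl arms on C1. C1 is double-bonded to O6, which has the formal positive charge, and O6 is bonded to O2, which has the formal negative charge. The second arm on C1 is a methylene carrying the same group as C3, so the change appears twice in each molecule: once on the arm that reacts and once on the arm that stays put.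

The bond changes are the same in both members. H3 leaves C3 and ends up on O2: H3-C3 breaks and H3-O2 forms. C3-C1 rises to a double bond, and C1-O6 drops to a single bond. The varied group sits directly on C3, an atom that loses its bond to H3.

Each product is a neutral vinyl hydroperoxide. C1 keeps the second arm and carries O6, which is bonded to O2, with the former H3 at the end of that chain. C3 keeps its group and one hydrogen.

All barriers here are electronic energies from one level, B3LYP-D3(BJ)/def2-SVP; for either member a barrier is the height above the reactant at its lowest located minimum; no lower barrier is named where the two lie within 1.0 kcal/mol; the geometries come from the gas phase for both media.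

The barriers in the gas phase are 17.3 kcal/mol for the acetoxymethyl member and 17.8 kcal/mol for the isopropyl member; with 0.5 kcal/mol between the two, the barriers are too close to call.

In a conductor-like polarizable continuum model of acetonitrile, the acetoxymethyl member has a barrier of 19.5 kcal/mol and the isopropyl member one of 20.8 kcal/mol, a gap of 1.3 kcal/mol with the acetoxymethyl member as the lower.

Going from the gas phase to the conductor-like model of acetonitrile, the barrier of the acetoxymethyl member moves by +2.2 kcal/mol, that of the isopropyl member by +3.0 kcal/mol; the gap, the isopropyl member's barrier less the acetoxymethyl member's, goes from +0.5 kcal/mol to +1.3 kcal/mol: a move of 0.8 kcal/mol.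

Taking the counted pairs of the class together, 82 pairs of 38 reactions, by size, the median move is 2.2 kcal/mol for a barrier and 0.9 kcal/mol for a gap, and eight gaps of ten move by 1.9 kcal/mol or less; the order that is called in the gas phase, in 54 pairs, stands in the conductor-like model of acetonitrile in 46, is turned round in 1 and is too close to call in 7; this pair is among those counted.

When a further pair of the class is taken up, the estimate of the gap in the conductor-like model of acetonitrile is the gap in the gas phase, to within 1.9 kcal/mol in eight cases of ten; a single barrier is another matter: its median move, 2.2 kcal/mol, is at least twice the gap's, 0.9 kcal/mol; these numbers leave aside how near the continuum model comes to the truth.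

This pair's gap moves by 0.8 kcal/mol, within the 1.9 kcal/mol that eight of ten keep; and an order that cannot be called in the gas phase is called in the conductor-like model of acetonitrile: the lower barrier is the acetoxymethyl member's.

How often such an estimate holds was counted on some computed cases of the class; for further cases it may hold less often.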